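The groups at the reacting atoms can be read off the reaction as drawn: `[cH:7]1[cH:5][n:9][n:8][cH:10][n:6]1.CO/[CH:1]=[CH:4]/C#N>>CO[C@@H:1]1[C@H:10]2[N:8]=[N:9][C@H:5]([CH:7]=[N:6]2)[C@H:4]1C#N`. The step drawn here, read from left to right, is a Diels-Alder reaction of an azine with an alkene. The azine `[cH:7]1[cH:5][n:9][n:8][cH:10][n:6]1` is a six-membered ring of three nitrogen and three carbon atoms, linked in the sequence C7, C5, N9, N8, C10, N6 and back to C7. It carries no group other than hydrogen: C5, C7 and C10 each bear one hydrogen atom, and the three nitrogen atoms bear none. C5 has N9 and C7 as its ring neighbours, while C10 stands between two nitrogen atoms, N8 and N6. The alkene `CO/[CH:1]=[CH:4]/C#N` is built on the double bond C1-C4, and each of these two carbon atoms bears one hydrogen atom. C1 also bears the methoxy group, joined through its oxygen atom; C4 bears the cyano group, joined through its carbon atom. As drawn, these two groups stand on opposite sides of the double bond.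

Two new bonds join the alkene to the ring. C5-C4 forms between the carbon atom bearing the cyano group and the ring carbon with neighbours N9 and C7. C10-C1 forms between the carbon atom bearing the methoxy group and the ring carbon between N8 and N6. No bond breaks; every other change is a change of bond order. C4-C1 drops to a single bond. Within the ring, C5-N9 and N8-C10 each drop to a single bond, and C7-C5 and C10-N6 each drop to a single bond. N9-N8 rises to a double bond, and C7-N6 rises to a double bond.

The product `CO[C@@H:1]1[C@@H:10]2[N:6]=[CH:7][C@@H:5]([N:9]=[N:8]2)[C@H:4]1C#N` is bicyclic. C10 and C5 are its bridgeheads, and three bridges link them: N8 and N9 with the double bond between them, N6 and C7 with theirs, and C1 and C4 with the single bond between them. Any two of the bridges make up a six-membered ring with the bridgeheads. The methoxy group remains on C1, now a neighbour of C10, and the cyano group remains on C4, now a neighbour of C5. C10 and C5 each keep their hydrogen atom, as does C7. A bond's progress is the share made of its change in Wiberg bond order from end to end of the path; the energies, electronic, in the gas phase, at B3LYP-D3(BJ)/def2-SVP, count from the complex of the two partners. 34.4 kcal/mol is the barrier, +6.8 kcal/mol the reaction energy. The saddle point has C5-C4 at 2.05 Å (bond order 0.47) and C10-C1 at 2.10 Å (bond order 0.40). On the mean the two forming bonds have come 47% of their way at the saddle point; the 210 steps of its class computed alike show a median of 42%, eight of ten between 39% and 44%: this step lies over the upper end of that span. These steps split at their median reaction energy, -7.0 kcal/mol: the more downhill half has its saddle points at a median of 41%, the other half at 43%: in this class the bonds have come less far at the saddle points of the more downhill steps; this step is of the less downhill half. Its class beside two others computed alike, in the order of their median reaction energies; each gives that median and the median of how far the bonds have come at the saddle points: 158 steps of the kind a 1,3-dipolar cycloaddition of an azimine to an alkyne: -51.5 kcal/mol, 30%; 142 steps of the kind a loss of carbon dioxide from a beta-lactone ([2+2] cycloreversion to an alkene): -14.7 kcal/mol, 59%; this step's own class, 210 steps: -7.0 kcal/mol, 42%. For steps of this kind the more reliable ωB97M-V/def2-TZVP puts the reaction energy about 6 kcal/mol lower than B3LYP-D3(BJ)/def2-SVP does, which would make it about +1 kcal/mol for this step. At ωB97M-V/def2-TZVP the median reaction energy for this step's class would be about -13 kcal/mol in place of -7.0 kcal/mol.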